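`C/[N:5]=[N+:9](\C)[N-:2]c1ccccc1Cl.Cl[C:4]#[CH:6]>>C[N:5]1[N:9](C)[N:2](c2ccccc2Cl)[CH:6]=[C:4]1Cl`

`C/[N:5]=[N+:9](\C)[N-:2]c1c(F)c(F)c(F)c(F)c1F.Cl[C:4]#[CH:6]>>C[N:5]1[N:9](C)[N:2](c2c(F)c(F)c(F)c(F)c2F)[CH:6]=[C:4]1Cl`

Read from left to right, both reactions drawn here are of one class: each is a 1,3-dipolar cycloaddition of an azimine to an alkyne.

The 2-chlorophenyl member and the pentafluorophenyl member share the same alkyne and the same chain of three nitrogens. The alkyne is chloroacetylene: C4 carries the chlorine, C6 carries the hydrogen, and C4-C6 is a triple bond. The chain runs N5, N9, N2. N5 has a methyl group and a double bond to N9; N9 has the second methyl group and the formal positive charge; N2 has the formal negative charge and the aryl ring. In both members two bonds form, N5-C4 and N2-C6, and no bond breaks as drawn. N5-N9 drops to a single bond, and C4-C6 is drawn as a double bond in the product. The two ends of the chain close onto the two alkyne carbons, so the product is a neutral ring of five atoms: N5, N9, N2, C6 and C4. Each ring nitrogen keeps its substituent, methyl on N5 and N9, aryl on N2, and the chlorine stays on C4, the hydrogen on C6. The one group changed is the aryl group on N2. In the 2-chlorophenyl member it is a benzene ring with one chlorine on the carbon next to the carbon bound to N2. In the pentafluorophenyl member all five remaining ring positions carry fluorine. In both, the ring is attached directly to N2, an atom that takes on a new bond in the reaction.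

Every barrier below is an electronic energy in the gas phase; which barrier is the lower is said only for gaps over 1.0 kcal/mol; no structure is optimised anew for either level: the geometries are those of B3LYP-D3(BJ)/def2-SVP; the two barriers have one kind of zero: the separated molecules.

The 2-chlorophenyl member's barrier stands at 17.9 kcal/mol and the pentafluorophenyl member's at 9.4 kcal/mol at B3LYP-D3(BJ)/def2-SVP: the two lie 8.5 kcal/mol apart, and the pentafluorophenyl member has the lower barrier.

At B3LYP-D3(BJ)/def2-TZVP the calculation gives 21.7 kcal/mol for the 2-chlorophenyl member and 15.3 kcal/mol for the pentafluorophenyl member, a gap of 6.4 kcal/mol with the pentafluorophenyl member as the lower.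

The change from B3LYP-D3(BJ)/def2-SVP to B3LYP-D3(BJ)/def2-TZVP moves the 2-chlorophenyl member's barrier by +3.8 kcal/mol and the pentafluorophenyl member's by +5.9 kcal/mol: the gap (the pentafluorophenyl member's barrier less the 2-chlorophenyl member's) goes from -8.5 kcal/mol to -6.4 kcal/mol and so moves by 2.1 kcal/mol.

Across 532 counted pairs of 359 reactions in this class, a barrier's move has a median size of 5.1 kcal/mol, a gap's move one of 0.6 kcal/mol, and eight of ten gaps move by no more than 1.4 kcal/mol; the order that is called at B3LYP-D3(BJ)/def2-SVP, in 355 pairs, stands at B3LYP-D3(BJ)/def2-TZVP in 311, is turned round in none and is too close to call in 44; the count holds this pair too.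

When a further pair of the class is taken up, the estimate of the gap at B3LYP-D3(BJ)/def2-TZVP is the gap at B3LYP-D3(BJ)/def2-SVP, to within 1.4 kcal/mol in eight cases of ten; against a gap's 0.6 kcal/mol, a barrier's own median move is 5.1 kcal/mol: twice as much or more; the 1.4 kcal/mol comes from the spread of the gaps' moves and holds nothing of the error of either level.

This pair's own move of the gap, 2.1 kcal/mol, lies beyond the 1.4 kcal/mol of eight in ten; the pentafluorophenyl member has the lower barrier at B3LYP-D3(BJ)/def2-SVP and at B3LYP-D3(BJ)/def2-TZVP alike: the order holds.

How often such an estimate holds was counted on some computed cases of the class; for further cases it may hold less often.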